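Read the groups straight off the drawing, `C[C@@H:4]1[N:6]=[N:7][CH2:2][CH:9]=[C:8]1Cc1ccccc1>>C/[CH:4]=[C:8](\Cc1ccccc1)[CH:9]=[CH2:2].[N:6]#[N:7]`: a methyl group and one hydrogen sit on C4, a benzyl group sits on its ring neighbour C8, and C2 is a plain methylene carbon.

The step drawn here, read from left to right, is a retro-Diels-Alder loss of dinitrogen from a 3,6-dihydropyridazine to a diene.

What is the reactant, then? You have a ring of six atoms, C4, N6, N7, C2, C9 and C8 in that order, with one double bond between N6 and N7 and another between C8 and C9. C4 is a stereocentre as drawn. C9 bears one hydrogen. The benzyl group is joined to C8 through its methylene carbon, and its phenyl ring takes part in none of the bond changes.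

Which bonds break? Two of them, C4-N6 and C2-N7, the ring bonds that join the nitrogen pair to carbon. What happens to the nitrogen pair? N7-N6, a double bond in the ring, rises to a triple bond, and you are left with free dinitrogen as the second product. And the four carbons? C4-C8 rises to a double bond, C9-C2 rises to a double bond, and C8-C9 drops to a single bond.

What do you get from those carbons? An open-chain diene: C4 now bears its methyl group and one hydrogen, with the methyl drawn on the same side of the new double bond as the benzyl group on C8, and C2 is a terminal methylene. C4 is no longer a stereocentre.

Geometries from B3LYP-D3(BJ)/def2-SVP; on them electronic energies in the gas phase, barriers from the reactant at its lowest located minimum.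

This step's barrier is 11.5 kcal/mol at M06-2X/def2-TZVP and 12.4 kcal/mol at ωB97M-V/def2-TZVP: it moves by +0.9 kcal/mol.

Its class, 326 steps computed alike, has a median of +1.1 kcal/mol for that change, with eight of ten from +0.9 kcal/mol to +1.5 kcal/mol: this step lies at the lower edge of that span.

Add the class's median to a barrier at M06-2X/def2-TZVP: in eight of ten or more of these steps the sum lay within 0.4 kcal/mol of the barrier at ωB97M-V/def2-TZVP; on a next step of the class allow for as much.

For this step the sum is 12.6 kcal/mol and the barrier at ωB97M-V/def2-TZVP 12.4 kcal/mol: 0.2 kcal/mol apart, within the allowance.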